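Student: When `[CH2:2]=[N+:3]=[N-:7]` adds to `[CH2:1]=[CH:6]SC`, what happens to the bonds on the way to the ring, and how high is the hill?

Tutor: Let us begin with the bonds, named by their labels. Two bonds are new: C2-C1 forms, and N7-C6 forms. You can read this from the labelled reaction, `[CH2:2]=[N+:3]=[N-:7].CS[CH:6]=[CH2:1]>>CS[C@H:6]1[N:7]=[N:3][CH2:2][CH2:1]1`. In `[CH2:2]=[N+:3]=[N-:7]` the methylene carbon C2 is joined to the central nitrogen N3, which carries the formal positive charge, and N3 is joined to the terminal nitrogen N7, which carries the formal negative charge. In `CS[CH:6]=[CH2:1]` the carbon C6 bears the methylthio group and C1 is the unsubstituted methylene end of the alkene. The two ends of the three-atom unit, C2 and N7, meet the two alkene carbons, so a ring closes, and the reacting atoms C1, C2, N3, N7 and C6 make up a ring of five atoms. Inside that ring C2-N3 drops to a single bond and C1-C6 drops to a single bond. The product is `CS[C@@H:6]1[CH2:1][CH2:2][N:3]=[N:7]1`, where the sulfur substituent stands on the ring carbon next to N7.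

That leaves several questions open. How long are the two new bonds at given places on the way? Where on the path does the transition state lie? Do the bond changes come in one stage or in several? And how high is the barrier?

Two conventions are needed to read what comes. For the bonds, bond orders are Wiberg bond orders in the IAO basis. For the heights, energies are given in electronic energy at B3LYP-D3(BJ)/def2-SVP in the gas phase, unless something else is named, and a barrier is counted from the complex of the two partners.

Now walk along the path from the reactant end, keeping your eye on the two gaps that have to close, the carbon-carbon one and the nitrogen-carbon one. The calculation finds that 24% into the stretch of the path in which the bonds change, the electronic energy at B3LYP-D3(BJ)/def2-SVP in the gas phase stands at 15.4 kcal/mol above the complex of the two partners; C2-C1 is 2.33 Å long (bond order 0.22), N7-C6 is 2.51 Å long (0.16).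

Next, where is the top? According to the calculation, the transition state lies at 35% of the stretch of the path in which the bonds change, and judged by how far the bond changes have come, the transition state is early. As for the course of the changes, along the path the bonds change in one stage. For each new bond you can also ask where its own midpoint lies: C2-C1 reaches half of its change at 42% of the stretch of the path in which the bonds change, and N7-C6 reaches half of its change at 54% of that stretch.

Then move on to the product side of the top and look again at the same two distances and at the energy. There the calculation shows that 75% into the stretch of the path in which the bonds change, the electronic energy at B3LYP-D3(BJ)/def2-SVP in the gas phase stands at -7.8 kcal/mol above the complex of the two partners; C2-C1 is 1.63 Å long (bond order 0.93), N7-C6 is 2.03 Å long (0.67).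

Your last question was the height of the hill. For the geometry's own method the calculation gives a 17.1 kcal/mol barrier in electronic energy above the complex of the two partners at B3LYP-D3(BJ)/def2-SVP in the gas phase. On the same geometries, the second method gives a 19.4 kcal/mol barrier in electronic energy above the complex of the two partners at ωB97M-V/def2-TZVP//B3LYP-D3(BJ)/def2-SVP in the gas phase.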